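How far have the two new bonds come when this ring closure reaches its saddle point?

I start from the drawing: `C/[C:6](C(=O)C(F)(F)F)=[S+:5]\[O-:1].FC(F)(F)C[C:9]#[CH:2]>>C[C@:6]1(C(=O)C(F)(F)F)[S:5][O:1][C:9](CC(F)(F)F)=[CH:2]1`. As drawn, from left to right, this step is a 1,3-dipolar cycloaddition of a sulfine (a thiocarbonyl oxide) to an alkyne. This sulfine has two forms, and this step starts from the one with the larger group on carbon across from the oxygen; its barrier and reaction energy count from that form alone. Partner A is `C/[C:6](=[S+:5]\[O-:1])C(=O)C(F)(F)F`, which bears O1, S5 and C6, and partner B is `[CH:2]#[C:9]CC(F)(F)F`, which bears C2 and C9.

Now I read the bonds one by one. Two bonds form: C6-C2 and O1-C9. The ring that results has five atoms: C6, S5, O1, C9 and C2. C6-S5 is drawn double on the left and single on the right, so it drops to a single bond. C2-C9 is a triple bond on the left and a double bond on the right. S5 carries the formal positive charge and O1 the formal negative charge on the left, and both are neutral in the product.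

Next I look at the neighbours. C6 carries a methyl group and a trifluoroacetyl group. C9 carries a trifluoroethyl group. C2 carries one hydrogen. I write down the open questions. Which partner gives electrons? What does it cost to bend each one? How high is the climb?

I go to the saddle point. The optimised structure has lengths of 2.20 Å for C6-C2 and 2.14 Å for O1-C9 at the transition state. I need a measure of progress next. The charges are IAO charges and the bond orders are of Wiberg's kind, in the IAO basis, at B3LYP-D3(BJ)/def2-SVP. The forming bonds show C6-C2 with a bond order of 0.35 at the transition state and O1-C9 with a bond order of 0.30. Three drawn bonds remain to read: the saddle point has C6-S5 with a bond order of 1.24, C2-C9 with a bond order of 2.45 and S5-O1 with a bond order of 1.18. C6-C2 stands at 35% of its change in bond order, and O1-C9 stands at 27% of its change in bond order. The two forming bonds have made 31% of their change in bond order on average. The pair stands at a synchronicity of 0.87 at the transition state. The saddle point is early. Along the path the bonds change in one stage.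

I check the motion across the saddle point. The structure has a single imaginary frequency of 450i cm-1. Of the stretching of the two forming bonds in the imaginary mode, C6-C2 makes up 56%.

Now the electrons. Which partner gives them? Partner B has given up 0.08 e of charge at the transition state, and partner A has taken up 0.08 e of charge at the transition state. I take one atom from each partner. On C9 I read a charge of -0.03 e on C9 at the reactant end of the path, then a charge of 0.06 e on C9 at the transition state. On O1 I read a charge of -0.74 e on O1 at the reactant end of the path, then a charge of -0.67 e on O1 at the transition state.

Now the energies enter. Unless the sentence names something else, read every energy as electronic energy at ωB97M-V/def2-TZVP on geometries from B3LYP-D3(BJ)/def2-SVP in the gas phase and every barrier as measured from the separated molecules. Which pair of frontier orbitals stands closest? The gap from the HOMO of partner B to the LUMO of partner A at B3LYP-D3(BJ)/def2-SVP, 4.1 eV, is smaller than the gap from the HOMO of partner A to the LUMO of partner B at B3LYP-D3(BJ)/def2-SVP, 8.2 eV. What does it cost to bend each partner into its shape at the saddle point? The electronic distortion energy of partner B at B3LYP-D3(BJ)/def2-SVP in the gas phase, 10.0 kcal/mol, is smaller than that of partner A, 16.8 kcal/mol. I also need their interaction. The 16.8 kcal/mol of electronic energy to distort partner A, the 10.0 kcal/mol of electronic energy to distort partner B and the electronic interaction energy of -13.5 kcal/mol between them add up to the barrier of 13.3 kcal/mol in electronic energy above the separated molecules at B3LYP-D3(BJ)/def2-SVP in the gas phase.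

How high is the climb, then? It comes out as a 23.5 kcal/mol barrier in electronic energy above the separated molecules at ωB97M-V/def2-TZVP//B3LYP-D3(BJ)/def2-SVP in the gas phase. Where does the step end? It ends at a reaction energy of -52.1 kcal/mol in electronic energy between the separate, relaxed molecules of the two sides at ωB97M-V/def2-TZVP//B3LYP-D3(BJ)/def2-SVP in the gas phase.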